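I start from the drawing: `[N-:8]=[N+:2]=[O:6].CN(C)C(=O)[CH:9]=[CH2:7]>>CN(C)C(=O)[C@@H:9]1[N:8]=[N:2][O:6][CH2:7]1`. C9 carries the dimethylamide group. C7 is a methylene end, joined to C9 by the double bond. O6 and N8 are the two ends of the three-atom chain, and N2 sits between them. O6-C7 forms and N8-C9 forms, so a ring of five atoms closes: C9, N8, N2, O6, C7. C7-C9 drops to a single bond, and O6-N2 drops to a single bond too.

As drawn, from left to right, this step is a 1,3-dipolar cycloaddition of nitrous oxide to an alkene.

That settles the structures, so now the energies. The saddle point and the minima on both sides were optimised at B3LYP-D3(BJ)/def2-SVP, and at the saddle point the reacting atoms form a ring of five atoms. Every other level is a single point on those structures. I have three questions. How high is the barrier where the geometry was found? What does each other level give for this saddle point? How far is each of those numbers from the reference?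

I fix my convention now. Unless something else is named, an energy here is an electronic energy at B3LYP-D3(BJ)/def2-SVP in the gas phase and a barrier is counted from the separated molecules.

The calculation finds a 21.1 kcal/mol barrier at B3LYP-D3(BJ)/def2-SVP in the gas phase, in electronic energy, above the separated molecules. That is my reference, and I move on. I take the basis set of the next level and note a 24.1 kcal/mol barrier at B3LYP/6-31G(d)//B3LYP-D3(BJ)/def2-SVP in the gas phase, in electronic energy, above the separated molecules. I stay with that basis set and write down a 19.0 kcal/mol barrier at B3LYP-D3(BJ)/6-31G(d)//B3LYP-D3(BJ)/def2-SVP in the gas phase, in electronic energy, above the separated molecules. Now I change both functional and basis set, and the step carries a 25.3 kcal/mol barrier at M06-2X/6-311+G(d,p)//B3LYP-D3(BJ)/def2-SVP in the gas phase, in electronic energy, above the separated molecules. With that basis set again and a further functional, I note a 26.2 kcal/mol barrier at ωB97X-D/6-311+G(d,p)//B3LYP-D3(BJ)/def2-SVP in the gas phase, in electronic energy, above the separated molecules. The last level in my order brings a 26.0 kcal/mol barrier at ωB97M-V/def2-TZVP//B3LYP-D3(BJ)/def2-SVP in the gas phase, in electronic energy, above the separated molecules.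

Now the two ends of the step, product against reactants. I begin with a -8.1 kcal/mol reaction energy at B3LYP-D3(BJ)/def2-SVP in the gas phase, in electronic energy, between the separate, relaxed molecules of the two sides. In the same order, next comes a -8.1 kcal/mol reaction energy at B3LYP/6-31G(d)//B3LYP-D3(BJ)/def2-SVP in the gas phase, in electronic energy, between the separate, relaxed molecules of the two sides. I write down a -12.4 kcal/mol reaction energy at B3LYP-D3(BJ)/6-31G(d)//B3LYP-D3(BJ)/def2-SVP in the gas phase, in electronic energy, between the separate, relaxed molecules of the two sides. Then I have a -13.1 kcal/mol reaction energy at M06-2X/6-311+G(d,p)//B3LYP-D3(BJ)/def2-SVP in the gas phase, in electronic energy, between the separate, relaxed molecules of the two sides. After that I note a -10.3 kcal/mol reaction energy at ωB97X-D/6-311+G(d,p)//B3LYP-D3(BJ)/def2-SVP in the gas phase, in electronic energy, between the separate, relaxed molecules of the two sides. The list closes with a -11.7 kcal/mol reaction energy at ωB97M-V/def2-TZVP//B3LYP-D3(BJ)/def2-SVP in the gas phase, in electronic energy, between the separate, relaxed molecules of the two sides.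

That leaves the third question. I set each level beside the reference, one at a time, in the order I used for the barriers.

Taking the opening level, with B3LYP-D3(BJ)/def2-SVP as the reference, B3LYP/6-31G(d)//B3LYP-D3(BJ)/def2-SVP gives a barrier, counted from the separated molecules, that is 3.0 kcal/mol higher, in electronic energy in the gas phase. I commit that and go on: with B3LYP-D3(BJ)/def2-SVP as the reference, B3LYP-D3(BJ)/6-31G(d)//B3LYP-D3(BJ)/def2-SVP gives a barrier, counted from the separated molecules, that is 2.1 kcal/mol lower, in electronic energy in the gas phase. For the third level, with B3LYP-D3(BJ)/def2-SVP as the reference, M06-2X/6-311+G(d,p)//B3LYP-D3(BJ)/def2-SVP gives a barrier, counted from the separated molecules, that is 4.2 kcal/mol higher, in electronic energy in the gas phase. For the fourth, with B3LYP-D3(BJ)/def2-SVP as the reference, ωB97X-D/6-311+G(d,p)//B3LYP-D3(BJ)/def2-SVP gives a barrier, counted from the separated molecules, that is 5.1 kcal/mol higher, in electronic energy in the gas phase. Finally, with B3LYP-D3(BJ)/def2-SVP as the reference, ωB97M-V/def2-TZVP//B3LYP-D3(BJ)/def2-SVP gives a barrier, counted from the separated molecules, that is 4.9 kcal/mol higher, in electronic energy in the gas phase.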